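The step as drawn is `C/[N+:6]([O-:8])=[CH:5]/C1CC1.COC[C:3]#[CH:9]>>COC[C:3]1=[CH:9][O:8][N:6](C)[C@@H:5]1C1CC1`.

The step drawn here, read from left to right, is a 1,3-dipolar cycloaddition of a nitrone to an alkyne.

What sits at the reacting atoms of the nitrone? C5 carries one hydrogen and a cyclopropyl group, and a double bond joins it to N6. N6 carries a methyl group and the formal positive charge. O8, bonded to N6, carries the formal negative charge.

What sits at the reacting atoms of the alkyne? C3 carries a methoxymethyl group and C9 carries one hydrogen, and a triple bond joins the two carbons.

Which bonds change? C5-C3 forms between the cyclopropyl-bearing carbon of the nitrone and the substituted carbon of the alkyne. O8-C9 forms between the oxygen of the nitrone and the hydrogen-bearing carbon of the alkyne. C5-N6 drops to a single bond, and C3-C9 is a double bond in the product.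

What does the product look like? Its five-membered ring runs through C3, C9, O8, N6 and C5, and it carries no formal charges. C5 is drawn with a defined configuration.

The level is B3LYP-D3(BJ)/def2-SVP throughout, and the kind of energy is electronic; every barrier is taken from the separated molecules; nothing was optimised in a solvent model: the gas-phase geometries are kept, and the energy in such a model is computed on them as they are. This step has a barrier of 8.3 kcal/mol in the gas phase and one of 10.4 kcal/mol in a conductor-like polarizable continuum model of toluene: the change of medium shifts the barrier by +2.1 kcal/mol. With 474 steps of this class counted, a median shift of +2.1 kcal/mol is found, and a span of +1.3 kcal/mol to +2.7 kcal/mol for eight of ten; this step belongs to those counted and lies within that span. For a further step that belongs to this class, its barrier in the gas phase plus 2.1 kcal/mol stands for the one in the conductor-like model of toluene; the margin on that is 0.8 kcal/mol (so far does the span reach from its median); that margin is on the change of medium alone. For the step at hand, 8.3 kcal/mol plus 2.1 kcal/mol gives 10.4 kcal/mol, the very value computed in the conductor-like model of toluene, to the tenth; the barrier in the gas phase, left as it is, lies 2.1 kcal/mol from the value computed in the conductor-like model of toluene.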